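`CC(C)(C)[C:9](/[CH:8]=[N:5]/C)=[N+:4]=[N-:2]>>CC(C)(C)[c:9]1[cH:8][n:5](C)[n:2][n:4]1`

`C/[N:5]=[CH:8]/[CH:9]=[N+:4]=[N-:2]>>C[n:5]1[cH:8][cH:9][n:4][n:2]1`

One class holds both reactions shown: taken from left to right as drawn, either one is a ring closure of an alpha-diazoimine to a 1,2,3-triazole.

The two left-hand structures differ at C9 alone: the tert-butyl member carries a tert-butyl group there, the hydrogen member a hydrogen atom. The left-hand side of each reaction is an open chain. Its diazo unit spans C9, N4 and N2, with a formal positive charge on N4 and a formal negative charge on N2, and C9 is joined through C8 to the imine nitrogen N5, which bears a methyl group. The right-hand side of each reaction is a triazole, a ring of five atoms with no formal charges. In both members N5-N2 forms and closes this ring, and no pair of atoms bonded on the left-hand side is parted on the right-hand side. With the ring written in alternating single and double bonds, C8-C9 rises to a double bond, and N5-C8 and C9-N4 each drop to a single bond. The varied group stands on C9 on both sides, an atom whose bond to C8 changes. On the right-hand side C9 is a ring atom between C8 and N4, two bonds from N5 and two bonds from N2.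

Two reaction energies within 1.0 kcal/mol of each other are too close to call; otherwise the more negative one is named as the lower; reactants and products keep the structures optimised at B3LYP-D3(BJ)/def2-SVP, at whichever level their energy is computed; one definition serves both members: right-hand side less left-hand side, taken between the reactant and the product, each at its lowest located minimum; only the level changes; the reaction energies stay electronic and in the gas phase.

Taken at B3LYP-D3(BJ)/def2-SVP, the reaction energy is -23.2 kcal/mol in the tert-butyl member's case and -22.2 kcal/mol in the hydrogen member's, 1.0 kcal/mol from each other: no lower member is named.

For the reaction energy at B3LYP-D3(BJ)/def2-TZVP the calculation returns -21.5 kcal/mol for the tert-butyl member and -19.9 kcal/mol for the hydrogen member; the tert-butyl member's reaction energy is the lower of the two, by 1.6 kcal/mol.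

On paper, the hydrogen member's reaction forwards and the tert-butyl member's backwards add up to an exchange, whose energy is the hydrogen member's reaction energy less the tert-butyl member's.

As the level changes, the tert-butyl member's reaction energy shifts by +1.7 kcal/mol, the hydrogen member's by +2.3 kcal/mol; that takes the difference from +1.0 kcal/mol to +1.6 kcal/mol: a change of 0.6 kcal/mol.

In this class, where 31 pairs of 31 reactions are counted, the median shift of a reaction energy is 2.3 kcal/mol in size, the median change of a difference 0.3 kcal/mol; eight in ten differences change by 0.8 kcal/mol or less; for the 23 pairs that can be ranked at B3LYP-D3(BJ)/def2-SVP, the ranking at B3LYP-D3(BJ)/def2-TZVP is the same in 23, reversed in none and too close to call in none; this pair is one of the pairs counted for the class.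

For one more pair from the class, estimate the difference at B3LYP-D3(BJ)/def2-TZVP by the one at B3LYP-D3(BJ)/def2-SVP; eight times out of ten the two lie within 0.8 kcal/mol; of the 23 ranked pairs the ranking survives in 23; single reaction energies are shifted at least twice as much, 2.3 kcal/mol against 0.3 kcal/mol in the median; the counts compare one setting with the other and give no verdict on either level.

In this pair the difference changes by 0.6 kcal/mol, within the rule's 0.8 kcal/mol; at B3LYP-D3(BJ)/def2-SVP no lower member can be named, while at B3LYP-D3(BJ)/def2-TZVP the tert-butyl member lies lower.

How often such an estimate holds was counted on some computed cases of the class; for further cases it may hold less often.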